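`Cc1c(-c2cc(-c3ccccc3Cl)no2)cn[n:8]1[CH:7]1[CH2:1][CH2:5][NH:2][CH2:3][CH2:4]1`

A piperidine ring is joined through its C7 to N8 of a pyrazole ring. The pyrazole carries a methyl group on the carbon beside N8 and, on the following carbon, an isoxazole ring. That isoxazole holds, on the carbon beside its ring nitrogen, a phenyl ring with chlorine on the carbon adjacent to the join. The molecule is drawn here: `Cc1c(-c2cc(-c3ccccc3Cl)no2)cn[n:8]1[CH:7]1[CH2:1][CH2:5][NH:2][CH2:3][CH2:4]1`

The moving part is the piperidine ring alone, running C1-C5-N2-C3-C4-C7, with a bond from C7 back to C1. The pyrazole and everything beyond it ride on C7 as a single unit. The motion is a piperidine ring leaving its chair. In the chair, H2 on N2 is equatorial and N8 on C7 is axial.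

The forecaster took the familiar chair-to-twist climb of a saturated ring as the baseline, passing through a half-chair-like point where ring atoms approach a common plane and several bonds are eclipsed. Replacing a ring carbon with N2 was judged to lower both values a little, as the nitrogen carries only H2 and a lone pair and the torsions around C5-N2 and N2-C3 are softer. The start was read as a strained chair, for N8 sits axial on C7 and the pyrazole, with its methyl beside N8, presses on the axial hydrogens at C5 and C3. Moving into the twist form was taken to release most of that strain, as C7 then carries its substituent in a pseudo-equatorial position. This release was thought to stabilise the end point and to lower the barrier somewhat less, the crowding easing only partway along the path. H2 equatorial was given little weight, and the isoxazole and chlorophenyl groups were treated as remote spectators.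

Read each energy as a gas-phase electronic energy and each barrier as the height above the first minimum; a free energy is named as such. Trained on ωB97M-V/def2-TZVPD data, the neural network potential OrbMol v2 supplied geometries and energies; only one starting conformer was followed. From the chair the ring goes over to a twist-boat. In the chair the total pucker of the ring is 0.57 Å, at the top 0.55 Å, in the twist-boat 0.72 Å. At the top the angle sum at N2 comes to 340°; it is about 330° in the chair and about 330° in the twist-boat.

The calculation gives a 9.1 kcal/mol barrier in electronic energy and a barrier of 8.9 kcal/mol in free energy (298 K, Grimme's low modes). For the barrier the guess was 9.0 kcal/mol, 0.1 kcal/mol too low. The step ends 3.8 kcal/mol above where it began in electronic energy. Counted in free energy, end minus start is 3.6 kcal/mol. On end minus start the forecaster said 3.7 kcal/mol, which is 0.1 kcal/mol too low. The profile also holds a barrier of 5.3 kcal/mol in electronic energy for the way back. This is the first leg of a ring inversion; the way on to the other chair was not computed.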